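Question: how does methane add across the carbon and nitrogen ends of `[NH2+]=[C-:1]/[N:7]=[N:9]/O` to give `[CH3:8][N:9](O)/[N:7]=[CH:1]/N`, how high is the barrier, and what does the transition state look like?

The forecaster pictured the step as one addition of a methane carbon-hydrogen bond across a three-atom unit. It reasoned that the carbon bearing the formal negative charge would take up the hydrogen, while the nitrogen that carries the hydroxyl group would take up the methyl carbon. The forecaster thought that the amino group next to that carbon should make it a good hydrogen acceptor and that this should help the barrier. It argued against this that methane would offer no polarisation of its own and that the reach across the three atoms would be long. The forecaster concluded that cleaving an unactivated carbon-hydrogen bond with no metal at hand should be costly, and the barrier was guessed on those grounds. For the geometry, the forecaster reasoned that hydrogen should move easily toward the strongest nucleophilic site, so the hydrogen transfer was expected to be the more advanced event. The methyl transfer to nitrogen was expected to trail, since the forecaster judged carbon-nitrogen bond making at the hydroxylated nitrogen to be the harder part. Averaging the two events, the forecaster guessed a central transition state.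

Now the structures and the calculation. As drawn, C1-H8 forms, C8-N9 forms and C8-H8 breaks. For naming, partner A is `[NH2+]=[C-:1]/[N:7]=[N:9]/O`, which bears C1, N7 and N9, and partner B is `[CH4:8]`, which bears H8 and C8. According to the calculation, the path has a single stage, and the saddle point has a single imaginary frequency of 784i cm-1. In that mode C8-H8 makes up 72% of the stretching of the three forming and breaking bonds in the imaginary mode, and C8-N9 makes up 1% of the stretching of the three forming and breaking bonds in the imaginary mode.

The hydrogen is taken up next. The optimised saddle point has a C1-H8 distance of 1.22 Å at the transition state, against a C1-H8 distance of 1.10 Å at the product end of the path. The blind forecast of 1.35 Å for C1-H8 at the transition state came out 0.13 Å too long, which counts as a hit. The bond that gives up this hydrogen shows a C8-H8 distance of 1.60 Å, against a C8-H8 distance of 1.10 Å at the reactant end of the path.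

The methyl carbon and its nitrogen come next. Here the computed structure has a C8-N9 distance of 2.40 Å at the transition state, against a C8-N9 distance of 1.45 Å at the product end of the path. On this distance, the blind forecast of 2.20 Å for C8-N9 at the transition state came out 0.20 Å too short.

How high is the climb? As a convention, barriers are counted from the separated molecules; unless something else is named they are given in electronic energy, in the gas phase, at ωB97M-V/def2-TZVP//B3LYP-D3(BJ)/def2-SVP. Splitting the barrier between the two molecules is possible at the level of the geometry: the 15.7 kcal/mol of electronic energy to distort partner A, the 48.8 kcal/mol of electronic energy to distort partner B and the electronic interaction energy of -31.8 kcal/mol between them add up to the barrier of 32.7 kcal/mol in electronic energy above the separated molecules at B3LYP-D3(BJ)/def2-SVP in the gas phase. Between the two costs of distortion, the electronic distortion energy of partner A at B3LYP-D3(BJ)/def2-SVP in the gas phase, 15.7 kcal/mol, is smaller than that of partner B, 48.8 kcal/mol. Across the three methods, the barrier in electronic energy above the separated molecules in the gas phase, always with the saddle point and the minima on both sides as optimised at B3LYP-D3(BJ)/def2-SVP, comes to 32.7 kcal/mol at B3LYP-D3(BJ)/def2-SVP, 40.9 kcal/mol at M06-2X/def2-TZVP and 41.5 kcal/mol at ωB97M-V/def2-TZVP. Regarding the height, the blind forecast of 40.0 kcal/mol for the barrier in electronic energy above the separated molecules at ωB97M-V/def2-TZVP//B3LYP-D3(BJ)/def2-SVP in the gas phase came out 1.5 kcal/mol too low, which counts as a hit.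

How far have the bonds come at the saddle point? Throughout, by bond order is meant the Wiberg bond order in the IAO basis, by charge the IAO charge, at B3LYP-D3(BJ)/def2-SVP. For the hydrogen's new bond, C1-H8 has covered 72% of the way to its product bond order at the transition state, and for its old one, C8-H8 has covered 70% of the way to its product bond order. For the methyl carbon's new bond, C8-N9 has covered 36% of the way to its product bond order. The nitrogen-nitrogen link appears as N9-N7 with a bond order of 1.41. The computed bond orders yield a synchronicity of 0.80 at the transition state, and on average the three forming and breaking bonds stand at 59% of their change in bond order at the transition state. On the place of the saddle point along the path, the blind forecast that the transition state would be central holds: this is a central transition state.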